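I start with what is drawn. The dipole is `[O-:6][N+:9]#[C:4]C(F)(F)F`: a trifluoromethyl group sits on C4, then come N9 and the terminal O6 with its formal negative charge. The partner is `C[C:5]1=[CH:8]C1`, a ring of three carbons. C5 carries a methyl group. C8 carries only a hydrogen. The product is `C[C@:5]12C[C@H:8]1[C:4](C(F)(F)F)=[N:9][O:6]2`. I read the changes off the drawings. C4-C8 forms. O6-C5 forms. C8-C5 drops to a single bond. C4-N9 drops to a double bond. At the saddle point the reacting atoms make a ring of five.

Now the estimate from the structures alone. The forecaster reasoned that the trifluoromethyl group would pull electron density from the dipole and make it react readily with an alkyl-bearing alkene. It reasoned that the alkene carbons of the small ring should already be bent toward their product shape, so that the cost of distorting them would be small. The forecaster thought the methyl group would hinder C5 mildly and would also help the alkene to donate. A low barrier was therefore expected. For the reaction energy the forecaster argued that two new sigma bonds would replace two pi bonds. It reasoned that turning the unsaturated small ring into a saturated one should release energy on top of that. Some penalty was expected from the ring fusion in the product.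

I need a convention before any energy: what follows is electronic energy at ωB97M-V/def2-TZVP on geometries from B3LYP-D3(BJ)/def2-SVP in the gas phase wherever nothing else is named, with each barrier counted from the separated molecules. For the climb, I get a barrier of 8.3 kcal/mol in electronic energy above the separated molecules at ωB97M-V/def2-TZVP//B3LYP-D3(BJ)/def2-SVP in the gas phase. On the height, the blind forecast of 8.0 kcal/mol for the barrier in electronic energy above the separated molecules at ωB97M-V/def2-TZVP//B3LYP-D3(BJ)/def2-SVP in the gas phase was 0.3 kcal/mol too low, which counts as a hit. The other side of the path: the blind forecast of -60.0 kcal/mol for the reaction energy in electronic energy between the separate, relaxed molecules of the two sides at ωB97M-V/def2-TZVP//B3LYP-D3(BJ)/def2-SVP in the gas phase was 22.0 kcal/mol too high.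

That is one saddle point. Which other values may be quoted for it? I go through the kinds of energy. Zero-point energy is the vibrational energy that a molecule keeps even in its lowest state. With it included I find a barrier of 8.9 kcal/mol in electronic energy with zero-point energy above the separated molecules at ωB97M-V/def2-TZVP//B3LYP-D3(BJ)/def2-SVP in the gas phase. Enthalpy comes next, with a barrier of 8.5 kcal/mol in enthalpy above the separated molecules at ωB97M-V/def2-TZVP//B3LYP-D3(BJ)/def2-SVP in the gas phase. Then free energy: going from electronic energy to free energy (harmonic, 1 atm) at B3LYP-D3(BJ)/def2-SVP in the gas phase raises the barrier, counted from the separated molecules, by 13.3 kcal/mol. Treating the low modes separately gives a barrier of 21.8 kcal/mol in free energy (low modes after Grimme, 1 atm) above the separated molecules at ωB97M-V/def2-TZVP//B3LYP-D3(BJ)/def2-SVP in the gas phase. Changing the standard state leaves a barrier of 19.9 kcal/mol in free energy (low modes after Grimme, 1 M) above the separated molecules at ωB97M-V/def2-TZVP//B3LYP-D3(BJ)/def2-SVP in the gas phase.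

Last question: from where do I count? The two partners form a complex on the way in. From that zero the same saddle point has a barrier of 11.9 kcal/mol in electronic energy above the complex of the two partners at ωB97M-V/def2-TZVP//B3LYP-D3(BJ)/def2-SVP in the gas phase.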